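`C/[C:7](=[N:4]\C1CC1)[N-:8][N+:1]#[C:9]c1ccccc1Cl`

How close do C9 and N4 stand at the saddle point of the step `C/[C:7](=[N:4]\C1CC1)[N-:8][N+:1]#[C:9]c1ccccc1Cl>>C[c:7]1[n:4](C2CC2)[c:9](-c2ccccc2Cl)[n:1][n:8]1`? As drawn, from left to right, this step is a ring closure of an N-imidoyl nitrile imine to a 4H-1,2,4-triazole. The reactant is an open chain: N4 is double-bonded to C7, C7 is single-bonded to N8, N8 is single-bonded to N1, and N1 is triple-bonded to C9. The formal negative charge stands on N8 and the formal positive charge on N1. A cyclopropyl group sits on N4, a methyl group on C7 and an ortho-chlorinated phenyl group on C9. One bond forms as drawn, C9-N4, and it joins the two ends of the chain. No bond is drawn as breaking. The product holds a five-membered ring. How far has the new bond come at the saddle point, and what do N8-C7, C9-N1 and C7-N4 do along the way? Does charge shift on C9 and N4 as the two atoms approach? How high is the climb, and where does the step end?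

The optimised saddle point has a C9-N4 distance of 2.41 Å at the transition state, and the same bond ends with a C9-N4 distance of 1.38 Å at the product end of the path. Bond orders are Wiberg bond orders in the IAO basis and charges are IAO charges, at B3LYP-D3(BJ)/def2-SVP. The forming bond carries a C9-N4 bond order of 0.21 at the transition state, and C9-N4 has made 14% of its change in bond order. Along the chain, the same structure has an N8-C7 bond order of 1.16, a C7-N4 bond order of 1.68 and a C9-N1 bond order of 2.16. The transition state is early, and along the path the bonds change in one stage. For the charges, the calculation places 0.08 e on C9 at the reactant end of the path and 0.13 e on C9 at the transition state. At the other end of the new bond stand -0.36 e on N4 at the reactant end of the path and -0.33 e on N4 at the transition state.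

How high is the climb to this structure? Here the level is ωB97M-V/def2-TZVP//B3LYP-D3(BJ)/def2-SVP in the gas phase, energies are told in electronic energy and a barrier is measured from the reactant at its lowest located minimum, save where something else is named. The calculation gives a 4.8 kcal/mol barrier in electronic energy above the reactant at its lowest located minimum at ωB97M-V/def2-TZVP//B3LYP-D3(BJ)/def2-SVP in the gas phase. Does a surrounding medium change the climb? Going from the gas phase to the SMD (solvation model based on density) continuum model of acetonitrile at B3LYP-D3(BJ)/def2-SVP, in electronic energy, moves the barrier, counted from the reactant at its lowest located minimum, by 0.1 kcal/mol: the two values count as about the same. Where does the step end? Beyond the saddle point, the path reaches the ring `Cc1nnc(-c2ccccc2Cl)n1C1CC1`, with a reaction energy of -62.9 kcal/mol in electronic energy between the reactant and the product, each at its lowest located minimum at ωB97M-V/def2-TZVP//B3LYP-D3(BJ)/def2-SVP in the gas phase.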